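`[H]/N=[C:3](/C)[NH2:4].N/[CH:5]=[CH:6]\O`

Let us start with the bonds. C3-C5 forms, N4-C6 forms, and C3-N4 breaks. On the board we have `[H]/N=[C:3](/C)[NH2:4]` beside `N/[CH:5]=[CH:6]\O`, and the product we are heading for is `[H]/N=[C:3](/C)[C@H:5](N)[C@H:6](O)[NH2:4]`.

We read the drawings slowly. In the amidine, C3 carries a methyl group, the imine nitrogen and the amino nitrogen N4. In the alkene, C5 carries an amino group and C6 a hydroxyl group. The amino group N4 leaves C3 and ends up on C6, while C3 attaches itself to C5. In effect the alkene carbons slip in between C3 and N4. C6-C5 drops to a single bond. At the saddle point the reacting atoms C3, N4, C6 and C5 form a ring of four atoms.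

What does it cost to bring four atoms round like this? And how does the number depend on the level at which we ask? We need a convention for that: the level is B3LYP-D3(BJ)/def2-SVP in the gas phase and the energies are given in electronic energy, unless something else is named; a barrier is counted from the separated molecules.

On the geometry's own footing, we write down a barrier in electronic energy above the separated molecules at B3LYP-D3(BJ)/def2-SVP in the gas phase that comes to 43.7 kcal/mol. We now keep the optimised structures and take the other levels in turn. Without the dispersion term, the calculation gives a barrier in electronic energy above the separated molecules at B3LYP/def2-SVP//B3LYP-D3(BJ)/def2-SVP in the gas phase that comes to 50.8 kcal/mol. Next on the board comes a barrier in electronic energy above the separated molecules at M06-2X/def2-TZVP//B3LYP-D3(BJ)/def2-SVP in the gas phase that comes to 50.8 kcal/mol.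

Now the shifts against the geometry's own level, in the same order. For this one saddle point, going from B3LYP-D3(BJ)/def2-SVP to B3LYP/def2-SVP//B3LYP-D3(BJ)/def2-SVP, in electronic energy in the gas phase, raises the barrier, counted from the separated molecules, by 7.1 kcal/mol. Likewise, going from B3LYP-D3(BJ)/def2-SVP to M06-2X/def2-TZVP//B3LYP-D3(BJ)/def2-SVP, in electronic energy in the gas phase, raises the barrier, counted from the separated molecules, by 7.1 kcal/mol.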